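`Cl[C:5]1=[CH:2]C[CH:4]=[CH:8]1.O=C/[CH:3]=[CH:6]/Cl`

Student: When somebody quotes a barrier for this cycloaddition, how high is it, and at which level?

Begin with the ring of atoms in which the bonds change. At the saddle point the six reacting atoms C2, C5, C8, C4, C3 and C6 form a ring of six atoms, and the arrangement is endo, with the aldehyde's carbonyl group s-cis to the reacting C3-C6 double bond. Four of these atoms come from the chlorinated cyclopentadiene `Cl[C:5]1=[CH:2]C[CH:4]=[CH:8]1`, where chlorine stands on C5. The other two, C3 and C6, come from the aldehyde `O=C/[CH:3]=[CH:6]/Cl`; C3 carries the formyl group and C6 carries chlorine.

Now read the changes off the drawn structures. C2-C6 forms and C4-C3 forms, so two new bonds tie the molecules into the bicyclic product `O=C[C@@H:3]1[C@H:4]2C[C@H:2]([C:5](Cl)=[CH:8]2)[C@H:6]1Cl`. C2-C5 drops to a single bond, and C8-C4 drops to a single bond as well. C5-C8 rises to a double bond. C6-C3 drops to a single bond.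

The saddle point and the minima on both sides of it were optimised at B3LYP-D3(BJ)/def2-SVP. Every other level enters as a single point on those structures. That leaves your question in a sharper form. How high is the climb at the geometry's own level? What do the two other levels make of the same structures? And what belongs to the dispersion term alone?

A convention comes before any energy: unless something else is named, an energy here is an electronic energy at B3LYP-D3(BJ)/def2-SVP in the gas phase, and a barrier is counted from the separated molecules.

With that settled, the barriers can be told level by level: keeping the structures of the saddle point and of the minima on both sides as B3LYP-D3(BJ)/def2-SVP gave them, the barrier in electronic energy above the separated molecules in the gas phase is 6.5 kcal/mol at B3LYP-D3(BJ)/def2-SVP, 17.5 kcal/mol at B3LYP/def2-SVP and 10.2 kcal/mol at M06-2X/6-311+G(d,p).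

The reaction energies deserve a paragraph of their own. For the geometry's own level the computed result is a reaction energy of -28.1 kcal/mol in electronic energy between the separate, relaxed molecules of the two sides at B3LYP-D3(BJ)/def2-SVP in the gas phase. Leaving the dispersion term away, one finds a reaction energy of -18.2 kcal/mol in electronic energy between the separate, relaxed molecules of the two sides at B3LYP/def2-SVP//B3LYP-D3(BJ)/def2-SVP in the gas phase. The third level yields a reaction energy of -30.8 kcal/mol in electronic energy between the separate, relaxed molecules of the two sides at M06-2X/6-311+G(d,p)//B3LYP-D3(BJ)/def2-SVP in the gas phase.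

Only now the shifts, in the same order of levels. As for the dispersion term, at B3LYP-D3(BJ)/def2-SVP, in electronic energy, the D3(BJ) dispersion term lowers the barrier, counted from the separated molecules, by 11.0 kcal/mol. As for the third level, set against B3LYP-D3(BJ)/def2-SVP, M06-2X/6-311+G(d,p)//B3LYP-D3(BJ)/def2-SVP raises the barrier, counted from the separated molecules, by 3.6 kcal/mol, both in electronic energy in the gas phase.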